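What sits at the reacting atoms as drawn? In `C=C/[CH:3]=[N+:5](\C)[CH2-:6]`, C3 carries a vinyl group and one hydrogen, N5 carries a methyl group and the formal positive charge, and C6 is a methylene end with the formal negative charge. In `CO[CH:4]=[CH2:9]`, C4 carries a methoxy group and one hydrogen, and C9 is a methylene end. The product is `C=C[C@@H:3]1[N:5](C)[CH2:6][CH2:9][C@H:4]1OC`. As drawn, from left to right, this step is a 1,3-dipolar cycloaddition of an azomethine ylide to an alkene.

Which bonds change? C3-C4 forms between the carbon with the vinyl group and the carbon with the methoxy group. C6-C9 forms between the two methylene ends. C3-N5 drops to a single bond, and C4-C9 drops to a single bond.

What does the product hold? Its ring has five atoms, N5, C6, C9, C4 and C3, and the molecule bears no formal charge. C3 and C4 are neighbouring stereocentres.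

What is the shape of the transition state? It is exo, with the methoxy group as the reference group.

As its zero a barrier has the separated molecules; one level serves throughout, B3LYP-D3(BJ)/def2-SVP, and the energies are electronic; the structures are the gas-phase ones throughout, and a solvent model is laid on them in single-point calculations. In the gas phase this step's barrier is 2.1 kcal/mol; in a conductor-like polarizable continuum model of acetonitrile it is 3.5 kcal/mol; that makes a shift of +1.4 kcal/mol. In the class as counted, 112 steps, this change of medium moves the barrier by +2.4 kcal/mol in the median; +1.7 kcal/mol to +3.5 kcal/mol covers eight of ten steps; this step, itself counted, lies below that span. For a further step that belongs to this class, add 2.4 kcal/mol to its barrier in the gas phase to estimate the one in the conductor-like model of acetonitrile, in most cases within 1.1 kcal/mol (so far does the span reach from its median); such a margin leaves the continuum model's own error aside. Taking this step as the case, 2.1 kcal/mol plus 2.4 kcal/mol is 4.5 kcal/mol, and the calculation in the conductor-like model of acetonitrile has 3.5 kcal/mol; the gap, 1.0 kcal/mol, lies inside the margin; with nothing added the gap would be 1.4 kcal/mol; the margin goes by the span's longer side, so a step past the end that lies nearer the median may still be inside it.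

How often such an estimate holds was counted on some computed cases of the class; for further cases it may hold less often.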